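Which bonds change in the step `Fc1ccc(-c2ccccc2[C:3]2=[CH:10][C:7](=[O:5])[C:4](=[O:9])[O:1]2)cc1>>Fc1ccc(-c2ccccc2[C:3]([CH:10]=[C:7]=[O:5])=[O:1])cc1.[C-:4]#[O+:9]`, and how high is its barrier?

The reactant `Fc1ccc(-c2ccccc2[C:3]2=[CH:10][C:7](=[O:5])[C:4](=[O:9])[O:1]2)cc1` holds a ring of five atoms: O1, C3, C10, C7 and C4. C4 stands between the ring oxygen O1 and C7, and it carries the carbonyl oxygen O9. C7 carries the second carbonyl oxygen, O5, and the two carbonyl groups are neighbours in the ring. C10 bears one hydrogen and is joined by a double bond to C3. C3 is bonded to O1 and carries the aryl group, a benzene ring whose ortho position holds a para-fluorophenyl ring. As drawn, from left to right, this step is a loss of carbon monoxide from a furan-2,3-dione to an alpha-oxoketene.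

Two bonds break, O1-C4 and C4-C7, and both are bonds of C4. C4 and O9 leave the ring as one unit, the carbon monoxide `[C-:4]#[O+:9]`. There C4 bears O9 alone, C4-O9 is drawn as a triple bond, and the formal charges are minus on C4 and plus on O9. The ring is open, and O1, C3, C10 and C7 remain joined in a chain that ends at O5. In the product `Fc1ccc(-c2ccccc2[C:3]([CH:10]=[C:7]=[O:5])=[O:1])cc1`, O1-C3 rises to a double bond: O1 is now a ketone oxygen, and C3 still bears the aryl group. C10-C3 drops to a single bond. C7-C10 rises to a double bond, and C7 now has two double bonds, one to C10 and one to O5, with the hydrogen still on C10.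

Gas phase, electronic energies, barriers from the reactant at its lowest located minimum; the geometries come from B3LYP-D3(BJ)/def2-SVP. -0.5 kcal/mol: by so much this step's barrier moves from B3LYP/def2-SVP, 28.9 kcal/mol, to B3LYP-D3(BJ)/def2-SVP, 28.4 kcal/mol. Its class, 219 steps computed alike, has a median of -0.5 kcal/mol for that change, with eight of ten from -1.0 kcal/mol to -0.2 kcal/mol: this step lies inside that span. Between B3LYP/def2-SVP and B3LYP-D3(BJ)/def2-SVP the class's median move is small, -0.5 kcal/mol: on a next step of this class computed alike it is the allowance that counts: 0.5 kcal/mol around the barrier at B3LYP/def2-SVP with the median added, as in eight of ten or more of these steps. On this step itself 28.9 kcal/mol with the median added gives 28.4 kcal/mol, 0.0 kcal/mol from the 28.4 kcal/mol at B3LYP-D3(BJ)/def2-SVP: within that allowance.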